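In `C/[C:3](=C/O)[CH2:7][CH2:5][NH:6]N>>[CH2:7]=[CH2:5].C/[C:3](=C/O)[NH:6]N`, the reacting atom C3 carries a methyl group and a double bond to a carbon that bears a hydroxyl group, while the reacting atom N6 carries one hydrogen and an amino group. The steps of one class all share one pattern of changing bonds between the same elements; in this step a carbon-nitrogen bond forms, a carbon-carbon bond breaks, a carbon-nitrogen bond breaks and a carbon-carbon single bond becomes a double bond; the members are steps that start from one molecule, taken from two public data sets and computed anew. Membership goes by the changing bonds and by which of them share an atom, not by what else the molecule bears; the largest member has 10 non-hydrogen atoms. The reactant `C/[C:3](=C/O)[CH2:7][CH2:5][NH:6]N` is an open-chain hydrazine with an enol unit at one end. Two methylene groups, C7 and C5, link C3 to N6: C7 is bonded to C3, and C5 is bonded to N6. The four reacting atoms are thus drawn as a chain in the order C3, C7, C5, N6, and the two ends of that chain are the atoms that become bonded. The C7-C3 bond breaks and the C5-N6 bond breaks, while the N6-C3 bond forms. At the saddle point, C3, C7, C5 and N6 form a ring of four atoms. One molecule gives two. In ethene `[CH2:7]=[CH2:5]`, C5-C7 rises to a double bond, and C5 and C7 each bear two hydrogens. In `C/[C:3](=C/O)[NH:6]N`, C3 bears the methyl group, the alkene double bond and N6, and N6 bears C3, one hydrogen and the amino group. Both barriers are electronic energies in the gas phase, counted from the minimum at the reactant end of the path, on geometries from B3LYP-D3(BJ)/def2-SVP. This step's barrier is 81.9 kcal/mol at B3LYP/def2-SVP and 80.8 kcal/mol at B3LYP-D3(BJ)/def2-SVP: it moves by -1.1 kcal/mol. Its class, 419 steps computed alike, has a median of -0.5 kcal/mol for that change, with eight of ten from -1.5 kcal/mol to +0.1 kcal/mol: this step lies inside that span. From B3LYP/def2-SVP to B3LYP-D3(BJ)/def2-SVP the class hardly moves in the median, by -0.5 kcal/mol; a next step of this class computed alike is best given the allowance: 1.0 kcal/mol around its barrier at B3LYP/def2-SVP with the median added, which held for eight of ten or more of the counted steps. With nothing added this step's barriers at B3LYP/def2-SVP and at B3LYP-D3(BJ)/def2-SVP lie 1.1 kcal/mol apart; the sum with the median, 81.4 kcal/mol, is 0.6 kcal/mol off, within the allowance. This step belongs to the 419 steps counted.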